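`c1c(C(F)(F)F)nc2c(cccc2c1N/N=[CH:3]/[CH:5]1[CH2:2][CH2:6][CH2:4][CH2:7][CH2:1]1)C(F)(F)F`

A: Beside the moving part sits a single chain. C3, bonded to C5, carries a double bond to a nitrogen; that nitrogen holds a second nitrogen with its hydrogen, and the second nitrogen sits on a quinoline. Trifluoromethyl groups sit on both quinoline rings, at the carbon beside the ring nitrogen and on the benzene ring. Here is the whole molecule: `c1c(C(F)(F)F)nc2c(cccc2c1N/N=[CH:3]/[CH:5]1[CH2:2][CH2:6][CH2:4][CH2:7][CH2:1]1)C(F)(F)F`.

B: And what folds?

A: The cyclohexane ring, C5-C1-C7-C4-C6-C2. C1 and C2 flank C5, C4 lies across the ring from it, and only C5 carries a substituent. The step is a cyclohexane ring leaving its chair.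

B: Where do the numbers come from?

A: Both energies and geometries were taken from the neural network potential OrbMol v2.

B: The drawing leaves the start open. Which way does C3 point in the chair, and is that chair the lower of the two?

A: The chair is the one in which C3 on C5 is axial. Whether this chair is the lower of the two was not computed.

B: Which shape does the ring reach, and how does its pucker move along the way?

A: The two minima are a chair and a twist-boat. The ring's puckering amplitude moves from 0.56 Å through 0.56 Å at the top of the barrier to 0.76 Å.

B: Does the step carry on to the other chair?

A: The other chair lies beyond this step and was not computed.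

B: What stands behind the calculation?

A: The potential stands in for ωB97M-V in def2-TZVPD.

B: Then how much does the ring pay to leave the chair?

A: Gas-phase electronic energy is meant, measured from the starting form, where nothing else is named. The ring makes a climb of 10.1 kcal/mol in electronic energy to the saddle point, and the same saddle point carries a free energy barrier of 10.1 kcal/mol at 298 K (low modes treated after Grimme). One initial conformer underlies the barrier.

B: Where does the twist-boat lie against the chair?

A: The step ends 5.7 kcal/mol above its start in electronic energy. The free energy of the step at 298 K comes to 5.7 kcal/mol. The twist-boat faces a barrier of 4.4 kcal/mol in electronic energy for the way back.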